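Here is what the forecaster had on the desk: the structures, the bonds that change, the level, the medium and the question. It had no number from the calculation, so no length, no energy and no charge. You get the same view of the structures: `C/[N:7]=[C:8](\C)[O:6][C:4](=O)c1ccco1>>C[N:7]([C:8](C)=[O:6])[C:4](=O)c1ccco1`. As drawn, from left to right, this step is a Mumm rearrangement.

Read the left side with me. What is attached to what? N7 carries a methyl group and is double-bonded to C8. C8 carries a further methyl group and a single bond to O6. O6 is bonded to C4, a carbonyl carbon, and C4 also carries a furan ring. On the right side, N7 is bonded to both C8 and C4 and keeps its methyl group, and O6 has become the carbonyl oxygen on C8. Which bonds must change? N7-C4 forms and O6-C4 breaks. C8-O6 rises to a double bond and C8-N7 drops to a single bond. So C4 moves from oxygen to nitrogen, and it takes its furan ring and its own carbonyl oxygen along.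

Now sit in the forecaster's chair. What could it make of this? The forecaster reasoned that N7 should be a modest nucleophile. It thought that C4 should be moderately electrophilic, and it reasoned that the furan ring would temper that. The forecaster pictured C4 between the departing O6 and the arriving N7. The forecaster reasoned that the approach angle in that cyclic arrangement would cost energy. It expected that cost to remain even in a step that should run downhill. The forecaster then guessed a figure for the barrier.

And the transition state? The forecaster expected both partial bonds to C4 to be long and of similar length. It reasoned that C4 would stand roughly midway in its transfer, and it guessed a length for each bond. The forecaster reasoned that the downhill pull would shift the saddle point only slightly toward the reactant. It argued that the cyclic arrangement should force even bonding on both sides. The forecaster concluded that the transition state would be central.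

Now to the calculation. One convention comes before any energy: what follows is electronic energy at ωB97M-V/def2-TZVP on geometries from B3LYP-D3(BJ)/def2-SVP in the gas phase wherever nothing else is named, with each barrier counted from the reactant at its lowest located minimum. For the step as a whole, the calculation has a -15.9 kcal/mol reaction energy in electronic energy between the separate, relaxed molecules of the two sides at ωB97M-V/def2-TZVP//B3LYP-D3(BJ)/def2-SVP in the gas phase. How high is the climb between the two ends? The computed path has a 20.3 kcal/mol barrier in electronic energy above the reactant at its lowest located minimum at ωB97M-V/def2-TZVP//B3LYP-D3(BJ)/def2-SVP in the gas phase. The blind forecast of 27.0 kcal/mol for the barrier in electronic energy above the reactant at its lowest located minimum at ωB97M-V/def2-TZVP//B3LYP-D3(BJ)/def2-SVP in the gas phase came out 6.7 kcal/mol too high.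

What does the saddle point look like? Take the new bond to nitrogen. The optimised structures have an N7-C4 distance of 1.42 Å at the product end of the path and an N7-C4 distance of 1.86 Å at the transition state. The forecast of 1.95 Å for N7-C4 came out 0.09 Å too long, which counts as a hit. Now take the bond to oxygen that C4 must leave. Along the same path you find an O6-C4 distance of 1.38 Å at the reactant end of the path and an O6-C4 distance of 1.70 Å at the transition state. The forecast of 1.90 Å for O6-C4 came out 0.20 Å too long.

Next come the bond orders, with a word on terms: by bond order is meant the Wiberg bond order in the IAO basis, by charge the IAO charge, at B3LYP-D3(BJ)/def2-SVP. The saddle point has N7-C4 with a bond order of 0.45 at the transition state and O6-C4 with a bond order of 0.53. On the C8 side stand C8-O6 with a bond order of 1.26 and C8-N7 with a bond order of 1.56.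

What about the charges on the three atoms at the centre of the move? For the nitrogen you have a charge of -0.32 e on N7 at the reactant end of the path and a charge of -0.25 e on N7 at the transition state. For the oxygen the path has a charge of -0.34 e on O6 at the reactant end of the path and a charge of -0.42 e on O6 at the transition state. For the migrating carbon it has a charge of 0.52 e on C4 at the reactant end of the path and a charge of 0.48 e on C4 at the transition state.

Where along the path does the saddle point lie, then? N7-C4 stands at 42% of its change in bond order, and O6-C4 stands at 45% of its change in bond order. The two forming and breaking bonds have made 43% of their change in bond order on average. At the transition state, O6-C4 and N7-C4 are about equally far along. The blind forecast that the transition state would be central holds: the transition state is central.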